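Let us start at the reactant end of the path, with the reaction as drawn in front of you: `c1ccc(N2CC[C:8](=[O+:1][O-:4])CC2)cc1>>c1ccc(N2CC[C:8]3(CC2)[O:4][O:1]3)cc1`. The step drawn here, read from left to right, is a closure of a carbonyl oxide to a dioxirane.

Take the left side of the arrow and read it atom by atom. You see a six-membered ring that holds one nitrogen, and that nitrogen is bonded to a phenyl ring. Walk round the ring from the nitrogen and you pass two methylene groups in either direction; both routes arrive at the same carbon, C8. C8 carries a double bond to O1. O1 holds the formal positive charge. O4 is bonded to O1 and to nothing else, and it holds the formal negative charge.

Now take the right side of the arrow. The six-membered ring and its phenyl ring are still there. A new three-membered ring has appeared, made of one carbon and two oxygens, and that carbon is a member of the six-membered ring as well. The formal charges are gone. Read the change off the two sides. C8-O4 forms, and it is the one bond that the drawing marks as new. C8-O1 drops to a single bond.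

Two conventions now. Note that what follows is electronic energy at B3LYP-D3(BJ)/def2-SVP in the gas phase, with each barrier counted from the minimum at the reactant end of the path, wherever nothing else is named. Note also that by bond order is meant the Wiberg bond order in the IAO basis.

Keep your eye on C8 and O4, the pair of atoms that the new bond joins. 3% of the way along the stretch of the path in which the bonds change, the electronic energy at B3LYP-D3(BJ)/def2-SVP in the gas phase lies 22.0 kcal/mol above the minimum at the reactant end of the path; C8-O4 measures 2.01 Å (bond order 0.35). Where does the transition state lie? The transition state is reached at 5% of the stretch of the path in which the bonds change. How high is the barrier? The calculation gives a 22.0 kcal/mol barrier above the minimum at the reactant end of the path, in electronic energy at B3LYP-D3(BJ)/def2-SVP in the gas phase. Beside it stands a 19.3 kcal/mol barrier above the minimum at the reactant end of the path, in electronic energy at ωB97M-V/def2-TZVP//B3LYP-D3(BJ)/def2-SVP in the gas phase. How far has the bond change come at the transition state? Judged by how far the bond change has come at the transition state, 10% (under 40% early, over 60% late), the transition state is early; the per cent of the stretch says where it lies on the way, which is another measure. The path runs in one stage.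

At what point of the stretch does C8-O4 reach the midpoint of its change? C8-O4 has made half of its change by 39% of the stretch of the path in which the bonds change.

Stay with C8-O4 for one more look. 96% of the way along the stretch of the path in which the bonds change, the electronic energy at B3LYP-D3(BJ)/def2-SVP in the gas phase lies 9.0 kcal/mol below the minimum at the reactant end of the path; C8-O4 measures 1.47 Å (bond order 0.89). Mind you, at 96% of that stretch the path is not yet at its end: the energy there lies 11.5 kcal/mol above the minimum at the product end of the path. The step as drawn comes out with a reaction energy of -20.5 kcal/mol between the minima at the two ends of the path, in electronic energy at B3LYP-D3(BJ)/def2-SVP in the gas phase.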